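`CC(C)[N:2]=[N+:5]=[N-:7].c1coc(C[C:8]#[CH:9])n1>>CC(C)[n:2]1[n:5][n:7][cH:9][c:8]1Cc1ncco1`

`C[N:2]=[N+:5]=[N-:7].c1coc(C[C:8]#[CH:9])n1>>C[n:2]1[n:5][n:7][cH:9][c:8]1Cc1ncco1`

Each of the two reactions drawn here, read from left to right, is a 1,3-dipolar cycloaddition of an azide to an alkyne.

What stays the same in both reactions is the alkyne: a five-membered oxazole ring, with one oxygen and one nitrogen, whose carbon between those two heteroatoms bears a methylene group. That methylene group carries the triple bond C8-C9, and C9, the terminal carbon, holds the alkyne's hydrogen. The other reactant in each reaction is an organic azide, a chain of three nitrogens, N2, N5 and N7, with the formal positive charge on the central N5 and the formal negative charge on the terminal N7. In both the isopropyl member and the methyl member, N2-C8 forms and N7-C9 forms. No bond breaks as drawn: N2-N5, N5-N7 and C8-C9 stay as links of the new ring. The one change is the group on N2: an isopropyl group in the isopropyl member, a methyl group in the methyl member. This group sits directly on N2, an atom that gains a bond. Each product is a triazole whose ring runs N2, N5, N7, C9, C8. N2 keeps its group, C8 bears the methylene group that leads to the oxazole, and C9 keeps its hydrogen.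

The two barriers have the same kind of zero: the separated molecules; which barrier is the lower is said only for gaps over 1.0 kcal/mol; every barrier below is an electronic energy in the gas phase; the energies at both levels rest on the geometries optimised at B3LYP-D3(BJ)/def2-SVP.

The isopropyl member comes to a barrier of 18.8 kcal/mol at B3LYP/def2-SVP, the methyl member to one of 17.5 kcal/mol, a gap of 1.3 kcal/mol with the methyl member as the lower.

At B3LYP-D3(BJ)/def2-SVP, the isopropyl member has a barrier of 10.3 kcal/mol and the methyl member one of 10.9 kcal/mol: the two lie 0.6 kcal/mol apart, too close to call.

The isopropyl member's barrier moves by -8.5 kcal/mol from B3LYP/def2-SVP to B3LYP-D3(BJ)/def2-SVP, the methyl member's by -6.6 kcal/mol; with its sign, as the methyl member's barrier less the isopropyl member's, the gap reads -1.3 kcal/mol and then +0.6 kcal/mol: a move of 1.9 kcal/mol.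

Among 420 counted pairs that 327 reactions of the class form, the median size of a barrier's move is 6.4 kcal/mol, that of a gap's move 0.6 kcal/mol; 1.4 kcal/mol or less is the move of eight gaps in ten; where the gap is called at B3LYP/def2-SVP, in 213 pairs, the order holds at B3LYP-D3(BJ)/def2-SVP in 163, turns in 7 and is too close to call in 43; this pair is among those counted.

As for a further pair of this class, carry the gap over from B3LYP/def2-SVP to B3LYP-D3(BJ)/def2-SVP unchanged and allow 1.4 kcal/mol, which covers eight cases of ten; against a gap's 0.6 kcal/mol, a barrier's own median move is 6.4 kcal/mol: twice as much or more; what is counted is what the change of level does to a pair's gap, not the error of either level.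

This pair's own move of the gap, 1.9 kcal/mol, lies beyond the 1.4 kcal/mol that covers eight cases of ten; and the order that is called at B3LYP/def2-SVP cannot be called at B3LYP-D3(BJ)/def2-SVP.

How often such an estimate holds was counted on some computed cases of the class; for further cases it may hold less often.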